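`Fc1cc(F)cc([C:5]2=[C:3](C(F)(F)F)[CH2:8][C:1](=[O:4])[CH2:2]2)c1>>[O+:4]#[C-:1].Fc1cc(F)cc([C:5](=[CH2:2])[C:3](C(F)(F)F)=[CH2:8])c1`

`FC(F)(F)[C:3]1=[C:5](Br)[CH2:2][C:1](=[O:4])[CH2:8]1>>[O+:4]#[C-:1].FC(F)(F)[C:3]([C:5](Br)=[CH2:2])=[CH2:8]`

One class holds both reactions shown: taken from left to right as drawn, either one is a cheletropic loss of carbon monoxide from a cyclic ketone to a diene.

One swap separates the two: the 3,5-difluorophenyl member has a 3,5-difluorophenyl group on C5, and the bromo member has a bromine atom there. The labels run the same way in both, so one account covers the pair.

Left-hand side: a single molecule, a five-membered cyclic ketone. Walking round its ring gives C1, C2, C5, C3, C8 and back to C1. C1 is the carbonyl carbon, with O4 on it; C5 and C3 share the ring double bond; C3 carries a trifluoromethyl group.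

Right-hand side: two molecules. One is carbon monoxide, made up of C1 and O4. The other is an open-chain diene whose carbons run C2, C5, C3, C8, with C2 and C8 as its methylene ends.

Bond changes, reading across: C2-C1 and C8-C1 break, so C1 leaves the carbon skeleton. C2-C5 rises to a double bond, and so does C3-C8. C5-C3 drops to a single bond. C1-O4 rises to a triple bond.

Where the swapped group sits: directly on C5, an atom whose bonds change, on both sides. On the left-hand side C5 is a ring atom with C2 between it and C1. On the right-hand side C5 is an inner carbon of the diene.

Only the level changes; the reaction energies stay electronic and in the gas phase; reaction energies are ranked with their signs, the more negative being the lower, and not ranked at 1.0 kcal/mol or less apart; either member's reaction energy is a difference between the separate, relaxed molecules of the two sides: right-hand side less left-hand side; the same structures, those optimised at B3LYP-D3(BJ)/def2-SVP, are used at both levels.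

At B3LYP-D3(BJ)/def2-SVP the 3,5-difluorophenyl member shows a reaction energy of 31.9 kcal/mol, the bromo member one of 29.9 kcal/mol; the two differ by 2.0 kcal/mol, with the bromo member the lower.

Taken at ωB97M-V/def2-TZVP, the reaction energy is 25.3 kcal/mol in the 3,5-difluorophenyl member's case and 24.4 kcal/mol in the bromo member's; neither is named as the lower, since 0.9 kcal/mol is too close to call.

The difference, the bromo member's reaction energy less the 3,5-difluorophenyl member's, is itself a reaction energy: that of a formal exchange, the bromo member's reaction run forwards and the 3,5-difluorophenyl member's run backwards.

Between B3LYP-D3(BJ)/def2-SVP and ωB97M-V/def2-TZVP the shifts in reaction energy are -6.6 kcal/mol for the 3,5-difluorophenyl member, -5.5 kcal/mol for the bromo member; with its sign, the difference is -2.0 kcal/mol before and -0.9 kcal/mol after the change, 1.1 kcal/mol apart.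

For this class the count runs over 320 pairs, which draw on 264 reactions: the median sizes are 4.5 kcal/mol for the shift of a reaction energy and 0.5 kcal/mol for the change of a difference; in eight pairs out of ten the change stays at 1.1 kcal/mol or less; a lower member can be named at B3LYP-D3(BJ)/def2-SVP in 192 pairs: at ωB97M-V/def2-TZVP the same member is lower in 148, the other in none, and the call is too close in 44; that count includes this pair.

Looking ahead to the next pair of this class, the difference at B3LYP-D3(BJ)/def2-SVP serves as the estimate at ωB97M-V/def2-TZVP, to within 1.1 kcal/mol eight times out of ten; the lower member stays the lower in 148 of 192 pairs that can be ranked; for a single reaction energy the median shift is 4.5 kcal/mol, two times the difference's 0.5 kcal/mol or more; the counts compare one setting with the other and give no verdict on either level.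

This pair's own difference changes by 1.1 kcal/mol between the two settings, within the rule's 1.1 kcal/mol; the ranking that can be given at B3LYP-D3(BJ)/def2-SVP, with the bromo member lower, is too close to call at ωB97M-V/def2-TZVP.

How often such an estimate holds was counted on some computed cases of the class; for further cases it may hold less often.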